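Which bonds have to be made and broken in `C/[C:7]([CH3:4])=[C:3](\c1cc(F)cc(F)c1)[CH:1]=[O:8]>>C[C:7](=[CH2:4])/[C:3](c1cc(F)cc(F)c1)=[CH:1]\[OH:8]`, and what becomes of H4-O8 and H4-C4?

The step drawn here, read from left to right, is a [1,5] sigmatropic shift of hydrogen from a methyl group, cis to the carbonyl group, to the oxygen of an enone or enal, giving a dienol.

What stands on the left? The reactant `C[C:7]([CH3:4])=[C:3]([CH:1]=[O:8])c1cc(F)cc(F)c1` is an enal whose chain runs O8, C1, C3, C7, C4, with double bonds at C1-O8 and C7-C3. H4 is one of the three hydrogens of the methyl group at C4.

What stands on the right? The product `[CH2:4]=[C:7](C)/[C:3](=[CH:1]\[OH:8])c1cc(F)cc(F)c1` is a dienol: O8 is now a hydroxyl oxygen, and C4 is a methylene end.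

Which bonds are new and which are gone? H4-C4 breaks and H4-O8 forms, which places H4 on O8, at the far end of the chain from C4.

What becomes of the bonds between those two ends? C4-C7 rises to a double bond, and C3-C1 rises to a double bond. C7-C3 drops to a single bond, and C1-O8 drops to a single bond.

What sits at the reacting atoms? C7 carries a further methyl group and C1 carries one hydrogen. C3 carries a phenyl ring with two fluorine atoms, each meta to the ring carbon bonded to C3.

A reaction energy here is the product side's energy less the reactant side's, taken between the reactant and the product, each at its lowest located minimum; in this class one molecule becomes another; geometries, harmonic frequencies and energies are all computed at B3LYP-D3(BJ)/def2-SVP in the gas phase. In electronic energy the reaction energy is 7.6 kcal/mol, with zero-point energy 8.5 kcal/mol: this step's correction comes to +0.9 kcal/mol. Every vibration keeps some energy even at absolute zero, its zero-point energy; the number of molecules stays the same, so no free motion is traded for vibration: the correction comes from vibrations that have grown stiffer or softer. Class aside, over 14,077 computed steps in which one molecule becomes another, none larger than 26 non-hydrogen atoms, around a median of 0.0 kcal/mol, four in five of the corrections lie from -0.9 kcal/mol to +1.8 kcal/mol; for a step whose class is not counted, that gives: the electronic reaction energy as it stands, margin 1.8 kcal/mol. The 153 steps counted for this class have their median correction at +0.8 kcal/mol, and four in five of the corrections lie between +0.5 kcal/mol and +1.0 kcal/mol; this step lies inside that range. For a further step of the class: add 0.8 kcal/mol to its electronic reaction energy to obtain the one with zero-point energy; margin 0.3 kcal/mol, that range's farthest reach from its median; such a margin covers the correction alone and says nothing of how accurate either reaction energy is. Here the rule by the count of molecules leaves 7.6 kcal/mol as it stands, and the calculation gives 8.5 kcal/mol: a gap of 0.9 kcal/mol, inside that rule's margin of 1.8 kcal/mol. The class's rule, worked likewise: 7.6 kcal/mol plus 0.8 kcal/mol gives 8.4 kcal/mol, 0.1 kcal/mol from the computed 8.5 kcal/mol, inside the class's margin of 0.3 kcal/mol; of the two the class's rule lands nearer.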